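In `C/[N:5]=[N+:9](\C)[N-:2]C(=O)C(F)(F)F.CS[C:1]#[C:3]C>>CS[C:1]1=[C:3](C)[N:5](C)[N:9](C)[N:2]1C(=O)C(F)(F)F` two new bonds have to be made, N5-C3 and N2-C1, and no pair of bonded atoms comes apart. As drawn, N5-N9 drops to a single bond, and C3-C1 goes from a triple to a double bond. N5 and N9 each carry a methyl group, N2 carries the trifluoroacetyl group, C1 carries the methylthio group and C3 a methyl group. The positive formal charge stands on N9 and the negative one on N2. In the uncharged product, C1, C3, N5, N9 and N2 make up a five-membered ring. The step drawn here, read from left to right, is a 1,3-dipolar cycloaddition of an azimine to an alkyne.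

At the saddle point the reacting atoms form a ring of five atoms. This saddle point and the minima on both sides were optimised at B3LYP-D3(BJ)/def2-SVP, and every other level in this account is a single point on those structures. How high is the saddle point, what is the reaction energy, and how far do these numbers differ from level to level? Here the level is B3LYP-D3(BJ)/def2-SVP in the gas phase, energies are told in electronic energy and a barrier is measured from the separated molecules, save where something else is named. For the optimised structures the calculation gives a barrier of 5.0 kcal/mol above the separated molecules, in electronic energy at B3LYP-D3(BJ)/def2-SVP in the gas phase. The complete step comes with a reaction energy that comes to -64.7 kcal/mol between the separate, relaxed molecules of the two sides, in electronic energy at B3LYP-D3(BJ)/def2-SVP in the gas phase.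

What becomes of these numbers when the basis set alone is exchanged? Single points then yield a barrier of 4.7 kcal/mol above the separated molecules, in electronic energy at B3LYP-D3(BJ)/6-31G(d)//B3LYP-D3(BJ)/def2-SVP in the gas phase. The step itself has a reaction energy that comes to -63.4 kcal/mol between the separate, relaxed molecules of the two sides, in electronic energy at B3LYP-D3(BJ)/6-31G(d)//B3LYP-D3(BJ)/def2-SVP in the gas phase. With B3LYP-D3(BJ)/def2-SVP as the reference, B3LYP-D3(BJ)/6-31G(d)//B3LYP-D3(BJ)/def2-SVP moves the barrier, counted from the separated molecules, by no more than 0.3 kcal/mol, in electronic energy in the gas phase: the two values count as about the same.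

And with a different functional? The first of its two basis sets yields a barrier of 8.9 kcal/mol above the separated molecules, in electronic energy at M06-2X/6-31G(d)//B3LYP-D3(BJ)/def2-SVP in the gas phase. The step itself has a reaction energy that comes to -67.5 kcal/mol between the separate, relaxed molecules of the two sides, in electronic energy at M06-2X/6-31G(d)//B3LYP-D3(BJ)/def2-SVP in the gas phase. With B3LYP-D3(BJ)/def2-SVP as the reference, M06-2X/6-31G(d)//B3LYP-D3(BJ)/def2-SVP gives a barrier, counted from the separated molecules, that is 3.9 kcal/mol higher, in electronic energy in the gas phase. The second basis set yields a barrier of 11.2 kcal/mol above the separated molecules, in electronic energy at M06-2X/6-311+G(d,p)//B3LYP-D3(BJ)/def2-SVP in the gas phase. For the step this single point gives a reaction energy that comes to -61.9 kcal/mol between the separate, relaxed molecules of the two sides, in electronic energy at M06-2X/6-311+G(d,p)//B3LYP-D3(BJ)/def2-SVP in the gas phase. With B3LYP-D3(BJ)/def2-SVP as the reference, M06-2X/6-311+G(d,p)//B3LYP-D3(BJ)/def2-SVP gives a barrier, counted from the separated molecules, that is 6.2 kcal/mol higher, in electronic energy in the gas phase.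

What does a third functional give for the same saddle point? Its single point yields a barrier of 12.5 kcal/mol above the separated molecules, in electronic energy at ωB97X-D/6-311+G(d,p)//B3LYP-D3(BJ)/def2-SVP in the gas phase. The step itself has a reaction energy that comes to -61.8 kcal/mol between the separate, relaxed molecules of the two sides, in electronic energy at ωB97X-D/6-311+G(d,p)//B3LYP-D3(BJ)/def2-SVP in the gas phase. With B3LYP-D3(BJ)/def2-SVP as the reference, ωB97X-D/6-311+G(d,p)//B3LYP-D3(BJ)/def2-SVP gives a barrier, counted from the separated molecules, that is 7.5 kcal/mol higher, in electronic energy in the gas phase.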